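Student: For `COC(=O)[c:3]1[n:1][cH:10][cH:8][n:5][n:4]1.CS[C:6](C)=[CH2:11]>>COC(=O)[C@@:3]12[N:1]=[CH:10][C@@H:8]([N:5]=[N:4]1)[C@@:6](C)(SC)[CH2:11]2`, how far along its path does the saddle point lie, and where does that stand among steps of its kind?

Tutor: Start with the bonds that have to be made: C3-C11 and C8-C6. Every atom keeps its old neighbours as well, so what remains to account for is a shift of double bonds. The two partners are `COC(=O)c1nccnn1` and `C=C(C)SC`, and the product is `COC(=O)[C@@]12C[C@](C)(SC)[C@@H](C=N1)N=N2`. As drawn, from left to right, this step is a Diels-Alder reaction of an azine with an alkene.

Look at the azine now. It is a six-membered ring of three carbon atoms and three nitrogen atoms. Walk round it: C3, N1, C10, C8, N5, N4, and back to C3. N4 and N5 are neighbours, and N1 stands between C3 and C10. C3 bears the ring's one substituent, a methyl ester group, and has N1 and N4 on either side of it. C10 and C8 each carry one hydrogen, and C8 has N5 as its other ring neighbour. C3 and C8 stand opposite each other in the ring, so the alkene can bridge them.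

In the alkene, C11 is a methylene end with two hydrogens. C6 carries a methyl group and a methylthio group, attached through sulfur. C11 goes to C3, the ring carbon with the ester group, and C6 goes to C8, the ring carbon with its hydrogen.

In the same step C11-C6 drops to a single bond. In the ring, C3-N4, C3-N1, N5-C8 and C10-C8 each drop to a single bond, while N4-N5 rises to a double bond and N1-C10 rises to a double bond.

The product is bicyclic, with C3 and C8 as its two bridgeheads. C3 now holds N1, N4, C11 and the ester carbon; C8 holds C10, N5, C6 and its hydrogen. Three two-atom links join these bridgeheads: N1-C10, N4-N5 and C11-C6. C11 has become a methylene group between C3 and C6, and C6 has four neighbours: C8, C11, the methyl carbon and sulfur.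

Energies are electronic, at B3LYP-D3(BJ)/def2-SVP in the gas phase, counted from the complex of the two partners; how far a bond has come means the share made of its change in Wiberg bond order between the path's two ends. The step has a barrier of 27.2 kcal/mol and a reaction energy of -1.0 kcal/mol. The saddle point has C3-C11 at 1.95 Å (bond order 0.51) and C8-C6 at 2.36 Å (bond order 0.28). On the mean the two forming bonds have come 42% of their way at the saddle point; the 422 steps of its class computed alike show a median of 42%, eight of ten between 39% and 45%: this step lies inside that span. These steps split at their median reaction energy, -5.7 kcal/mol: the more downhill half has its saddle points at a median of 41%, the other half at 44%: in this class the bonds have come less far at the saddle points of the more downhill steps; this step is of the less downhill half. Its class beside two others computed alike, in the order of their median reaction energies; each gives that median and the median of how far the bonds have come at the saddle points: a 1,3-dipolar cycloaddition of a nitrile ylide to an alkyne, 207 steps: -86.8 kcal/mol, 19%; a 1,3-dipolar cycloaddition of a diazo compound to a nitrile, 61 steps: -9.4 kcal/mol, 33%; this step's class, 422 steps: -5.7 kcal/mol, 42%. On a next step of this step's class allow for 3 points to either side of the class's median: eight of ten or more of its steps lie within that; less far the more downhill that next step is. With the geometries unchanged, a better level, ωB97M-V/def2-TZVP, gives this step a reaction energy of -9.4 kcal/mol. At ωB97M-V/def2-TZVP the median reaction energy for this step's class would be about -12 kcal/mol in place of -5.7 kcal/mol.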